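Take the reaction as drawn, `C/[N+:4]([O-:8])=[CH:2]/C1CC1.COC[N:6]=[CH2:9]>>COC[N:6]1[O:8][N:4](C)[C@@H:2](C2CC2)[CH2:9]1`, and look at the bonds. Which ones have to be made? Two bonds form: C2-C9 joins the nitrone carbon to the methylene end of the imine, and O8-N6 joins the nitrone oxygen to the imine nitrogen. And what has to give way? C2-N4 drops to a single bond, and C9-N6 drops to a single bond. The product `COC[N:6]1[CH2:9][C@H:2](C2CC2)[N:4](C)[O:8]1` carries a new ring of five atoms. The methyl group stands on N4, the cyclopropyl group on C2 and the methoxymethyl group on N6.

As drawn, from left to right, this step is a 1,3-dipolar cycloaddition of a nitrone to an imine. This way round is one of two ways in which these two partners could add; calculation alone does not settle which way such partners take in an experiment. The saddle point between the two ends of the path has the exo shape.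

Now to our question for today: how high is the barrier of this step? Which kind of energy do you count in, and from where do you start counting? You need a convention before you can quote anything. The level is ωB97M-V/def2-TZVP//B3LYP-D3(BJ)/def2-SVP in the gas phase, the energies are given in electronic energy and a barrier is counted from the separated molecules, unless something else is named. On that convention, the step carries a 21.9 kcal/mol barrier at ωB97M-V/def2-TZVP//B3LYP-D3(BJ)/def2-SVP in the gas phase, in electronic energy, above the separated molecules.

Is that the barrier? It is one of several numbers for one saddle point, and the saddle point stays the same throughout while the bookkeeping changes. Let us go through the terms one at a time.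

Zero-point energy is the energy of vibration that every molecule keeps even at absolute zero. With that term in the count, you read a 23.6 kcal/mol barrier at ωB97M-V/def2-TZVP//B3LYP-D3(BJ)/def2-SVP in the gas phase, in electronic energy with zero-point energy, above the separated molecules. What comes next? Enthalpy, and there the calculation arrives at a 22.8 kcal/mol barrier at ωB97M-V/def2-TZVP//B3LYP-D3(BJ)/def2-SVP in the gas phase, in enthalpy, above the separated molecules. Move on to free energy and you meet a 37.1 kcal/mol barrier at ωB97M-V/def2-TZVP//B3LYP-D3(BJ)/def2-SVP in the gas phase, in free energy (harmonic, 1 atm), above the separated molecules. Now change the treatment of the low modes, and the figure becomes a 37.4 kcal/mol barrier at ωB97M-V/def2-TZVP//B3LYP-D3(BJ)/def2-SVP in the gas phase, in free energy (low modes after Grimme, 1 atm), above the separated molecules. Change the standard state as well, and you reach a 35.5 kcal/mol barrier at ωB97M-V/def2-TZVP//B3LYP-D3(BJ)/def2-SVP in the gas phase, in free energy (low modes after Grimme, 1 M), above the separated molecules.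

So far, every count has started from the separated molecules. But the two partners also form a complex, and that minimum is a starting point of its own. From there, the climb comes out as a 28.5 kcal/mol barrier at ωB97M-V/def2-TZVP//B3LYP-D3(BJ)/def2-SVP in the gas phase, in electronic energy, above the complex of the two partners. How far apart do the two zeros lie? Counted from the complex of the two partners the barrier in electronic energy at B3LYP-D3(BJ)/def2-SVP in the gas phase is 10.0 kcal/mol higher than counted from the separated molecules. Keep basis-set superposition in mind: with a double-zeta basis, partners that sit close use each other's basis functions, so the complex and the saddle point both come out a few kcal/mol too low relative to the separated molecules.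

Where does the step lead? The path ends with a reaction energy of 11.9 kcal/mol at B3LYP-D3(BJ)/def2-SVP in the gas phase, in electronic energy, between the minima at the two ends of the path. The step has a reaction energy of 5.9 kcal/mol at ωB97M-V/def2-TZVP//B3LYP-D3(BJ)/def2-SVP in the gas phase, in electronic energy, between the minima at the two ends of the path.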